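`Fc1ccc([C:8]2=[C:9](C(F)(F)F)[C@H:3]3CC[C@@H:6]2[C:7]3=[O:4])cc1`

Two bonds have to be broken, C6-C7 and C3-C7, and no bond has to be made between atoms that start apart: `Fc1ccc([C:8]2=[C:9](C(F)(F)F)[C@H:3]3CC[C@@H:6]2[C:7]3=[O:4])cc1>>[O+:4]#[C-:7].Fc1ccc([C:8]2=[CH:6]CC[CH:3]=[C:9]2C(F)(F)F)cc1`. As drawn, from left to right, this step is a cheletropic loss of carbon monoxide from a cyclic ketone to a diene.

The left side holds one molecule, a bicyclic ketone. Its frame is a six-membered carbon ring with a one-carbon bridge across it, and that bridge is a carbonyl group. C7 is the carbonyl carbon, double-bonded to O4 and singly bonded to C3 and C6. C3 and C6 are the bridgehead carbons, and each carries one hydrogen. Two links join them around the ring: a chain of two methylene groups, and the pair C9 and C8, which share a double bond. C9 is bonded to C3 and carries the trifluoromethyl group. C8 is bonded to C6 and carries a para-fluorophenyl group.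

The right side holds two molecules. One is carbon monoxide, made up of C7 and O4, drawn with a formal positive charge on oxygen and a formal negative charge on carbon. C7-O4 rises to a triple bond. The other molecule is a diene built on a six-membered carbon ring. In it, C6-C8 rises to a double bond and C9-C3 rises to a double bond, while C8-C9 drops to a single bond. The two methylene groups now link two alkene carbons, C3 and C6.

Each reaction energy is taken between the separate, relaxed molecules of the two sides; the geometries come from B3LYP-D3(BJ)/def2-SVP and stay the same at both levels; all energies are electronic energies in the gas phase. From M06-2X/def2-TZVP to ωB97M-V/def2-TZVP this step's reaction energy goes from 6.3 kcal/mol to 8.4 kcal/mol, a shift of +2.1 kcal/mol. Over 454 counted steps of this class, the shift has a median of +1.8 kcal/mol, eight of ten from +1.0 kcal/mol to +2.6 kcal/mol; among those counted, this step lies inside that span. With a further step of this class in hand, add 1.8 kcal/mol to its reaction energy at M06-2X/def2-TZVP to estimate the one at ωB97M-V/def2-TZVP, with a margin of 0.8 kcal/mol, as far as that span reaches from the median; the margin tells how well the one level can stand in for the other in this class, not how accurate either is. For this step the rule yields 6.3 kcal/mol plus 1.8 kcal/mol, that is 8.1 kcal/mol, against 8.4 kcal/mol at ωB97M-V/def2-TZVP, 0.3 kcal/mol away, inside the margin.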